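What bonds change when this ketene adds to cyclopropene, and how high is the barrier?

Start with the groups on the reacting atoms in `CO[CH:7]=[C:4]=O.C1[CH:3]=[CH:5]1>>CO[C@H:7]1[C:4](=O)[C@@H:3]2C[C@H:5]12`. The step drawn here, read from left to right, is a [2+2] cycloaddition of a ketene with an alkene to a cyclobutanone. In the ketene, C7 carries one hydrogen and a methoxy group through its oxygen, and its neighbour C4 carries the carbonyl oxygen. In cyclopropene, C3 and C5 each carry one hydrogen, and a methylene carbon links them as the third ring member. Two bonds form: C7-C5 and C4-C3. C7-C4 drops to a single bond, and C3-C5 drops to a single bond. In the product, C7, C4, C3 and C5 make up a four-membered ring, fused at C3-C5 to the three-membered ring that holds the methylene carbon.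

Barriers are heights above the separated molecules; the structures are the gas-phase ones throughout, and a solvent model is laid on them in single-point calculations; barriers are told in electronic energy, at B3LYP-D3(BJ)/def2-SVP. This step has a barrier of 4.4 kcal/mol in the gas phase and one of 3.7 kcal/mol in a conductor-like polarizable continuum model of acetonitrile: the change of medium shifts the barrier by -0.7 kcal/mol. With 72 steps of this class counted, the median of the shifts is -3.5 kcal/mol, and -5.8 kcal/mol to -1.8 kcal/mol is the span of eight in ten; this step belongs to those counted and lies above that span. With a further step of the class in view, take 3.5 kcal/mol off the value in the gas phase, and the result estimates that step's barrier in the conductor-like model of acetonitrile, plus or minus 2.3 kcal/mol, the farthest that the span runs from its median; such a margin leaves the continuum model's own error aside; the margin of this class is larger than half of its median shift (2.3 kcal/mol against 3.5 kcal/mol): in eight of ten counted steps the barrier shifts the same way, by -5.8 kcal/mol at one end and -1.8 kcal/mol at the other. For the step at hand, 4.4 kcal/mol less 3.5 kcal/mol gives 0.9 kcal/mol; the calculation in the conductor-like model of acetonitrile gives 3.7 kcal/mol, so that 2.8 kcal/mol lies between the two, outside the margin; had nothing been taken off, only 0.7 kcal/mol would lie between the two: this step is served better without the rule.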